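Notes on two reactions, the bromo member, `O=[C:8]=[CH:5]Br.C1COC([CH:4]=[O:1])O1>>O=[C:8]1[C@H:5](Br)[C@H:4](C2OCCO2)[O:1]1`, and the methyl member, `C[CH:5]=[C:8]=O.C1COC([CH:4]=[O:1])O1>>C[C@@H:5]1[C:8](=O)[O:1][C@@H:4]1C1OCCO1`.

Taken from left to right as drawn, each of the two reactions is a [2+2] cycloaddition of a ketene with a carbonyl compound to a beta-lactone.

What stays the same in both: the carbonyl partner, an aldehyde with a dioxolane ring bonded to its carbonyl carbon C4, whose carbonyl oxygen is O1. The other left-hand molecule is in each case a ketene, with C8 as its central carbon, doubly bonded to its oxygen and to C5, and with C5 carrying one hydrogen and the varied group. So each left-hand side holds two separate molecules. Each right-hand side is one molecule, built around a four-membered lactone ring. Read round that ring: C5, C4, O1, C8, and back to C5. Two bonds are new on the right: C5-C4 and C8-O1. Nothing is drawn as cut outright; what is gone is one bond from each of two double bonds: C5-C8 drops to a single bond, and C4-O1 drops to a single bond. The one change between members is the group on C5: a bromine atom in the bromo member, a methyl group in the methyl member. It stands directly on C5 on both sides, so on an atom whose bonds change, in the ketene and in the ring alike.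

One definition serves both members: right-hand side less left-hand side, taken between the separate, relaxed molecules of the two sides; lower means more negative or less positive, and a lower member is named only where the two differ by more than 1.0 kcal/mol; what is compared throughout is the electronic reaction energy in the gas phase; at neither level is a structure relaxed again: reactants and products stand as optimised at B3LYP-D3(BJ)/def2-SVP.

At B3LYP-D3(BJ)/def2-SVP, -40.3 kcal/mol is computed as the reaction energy of the bromo member, -39.3 kcal/mol as that of the methyl member: a difference of 1.0 kcal/mol, too close to call.

The bromo member's reaction energy at B3LYP-D3(BJ)/def2-TZVP amounts to -33.4 kcal/mol, the methyl member's to -31.1 kcal/mol, so that the bromo member lies 2.3 kcal/mol lower.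

The difference, the methyl member's reaction energy less the bromo member's, is itself a reaction energy: that of a formal exchange, the methyl member's reaction run forwards and the bromo member's run backwards.

The shifts from B3LYP-D3(BJ)/def2-SVP to B3LYP-D3(BJ)/def2-TZVP are +6.9 kcal/mol (the bromo member) and +8.2 kcal/mol (the methyl member); that takes the difference from +1.0 kcal/mol to +2.3 kcal/mol: a change of 1.3 kcal/mol.

The count for this class covers 461 pairs built from 357 reactions: by size, reaction energies shift by 6.2 kcal/mol in the median and differences change by 0.4 kcal/mol; eight in ten differences change by no more than 1.1 kcal/mol; for the 393 pairs that can be ranked at B3LYP-D3(BJ)/def2-SVP, the ranking at B3LYP-D3(BJ)/def2-TZVP is the same in 382, reversed in none and too close to call in 11; this pair is one of the pairs counted for the class.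

Given a further pair from this class, the difference at B3LYP-D3(BJ)/def2-TZVP can be put equal to the one at B3LYP-D3(BJ)/def2-SVP, a rule that is off by 1.1 kcal/mol or less eight times out of ten; of the 393 ranked pairs the ranking survives in 382; single reaction energies are shifted at least twice as much, 6.2 kcal/mol against 0.4 kcal/mol in the median; the 1.1 kcal/mol reflects how the differences scatter, not how accurate either level is.

This pair: a change of 1.3 kcal/mol in the difference, outside the 1.1 kcal/mol that covers eight pairs in ten; the call is too close at B3LYP-D3(BJ)/def2-SVP; at B3LYP-D3(BJ)/def2-TZVP the lower reaction energy belongs to the bromo member.

How often such an estimate holds was counted on some computed cases of the class; for further cases it may hold less often.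

With the geometries unchanged, a better level, ωB97M-V/def2-TZVP, gives reaction energies of -40.2 kcal/mol for the bromo member and -38.5 kcal/mol for the methyl member.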